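Let us start with the bonds, and we write them under the reaction itself: `Fc1c(F)c(F)c([C@@H:5]2[CH2:1][CH:3]=[N:6]2)c(F)c1F>>Fc1c(F)c(F)c(/[CH:5]=[N:6]\[CH:3]=[CH2:1])c(F)c1F`. C1-C5 breaks, so the ring of the reactant opens. That ring has four atoms: C5, C1, C3 and N6. C1-C3 rises to a double bond. N6-C5 rises to a double bond as well, and C3-N6 drops to a single bond. The pentafluorophenyl group stays on C5 throughout. On the right-hand side we read an open chain in which N6 links C5 to C3, and C1 is now a terminal methylene carbon.

The step drawn here, read from left to right, is a four-electron ring opening of a 1-azetine.

The saddle point and the minima on both sides are optimised at B3LYP-D3(BJ)/def2-SVP, and each other level we take up today is a single point on those geometries. That leaves us with some open questions. How high is the barrier at the level of the geometry? How far does that number differ from level to level? And what does each level give for the reaction energy?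

For the energies on this board, unless something else is named, an energy here is an electronic energy at B3LYP-D3(BJ)/def2-SVP in the gas phase, and a barrier is counted from the reactant at its lowest located minimum. We begin with the level that supplied the geometries, where the calculation finds a barrier in electronic energy above the reactant at its lowest located minimum at B3LYP-D3(BJ)/def2-SVP in the gas phase that comes to 35.6 kcal/mol. For the step from left to right we then write down a reaction energy of -7.8 kcal/mol in electronic energy between the separate, relaxed molecules of the two sides at B3LYP-D3(BJ)/def2-SVP in the gas phase.

Now we keep the basis set and change one term. This leaves a barrier in electronic energy above the reactant at its lowest located minimum at B3LYP/def2-SVP//B3LYP-D3(BJ)/def2-SVP in the gas phase that comes to 36.1 kcal/mol. Its partner for the two sides is a reaction energy of -8.0 kcal/mol in electronic energy between the separate, relaxed molecules of the two sides at B3LYP/def2-SVP//B3LYP-D3(BJ)/def2-SVP in the gas phase. At B3LYP-D3(BJ)/def2-SVP, in electronic energy, the D3(BJ) dispersion term moves the barrier, counted from the reactant at its lowest located minimum, by 0.6 kcal/mol, which counts as about the same.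

Let us turn to another functional, again with the basis set of the geometry. Here we have a barrier in electronic energy above the reactant at its lowest located minimum at ωB97X-D/def2-SVP//B3LYP-D3(BJ)/def2-SVP in the gas phase that comes to 41.9 kcal/mol. Beside it on the board goes a reaction energy of -1.4 kcal/mol in electronic energy between the separate, relaxed molecules of the two sides at ωB97X-D/def2-SVP//B3LYP-D3(BJ)/def2-SVP in the gas phase. Going from B3LYP-D3(BJ)/def2-SVP to ωB97X-D/def2-SVP//B3LYP-D3(BJ)/def2-SVP, in electronic energy in the gas phase, raises the barrier, counted from the reactant at its lowest located minimum, by 6.4 kcal/mol.

We keep that functional and change the basis set. On those geometries we now have a barrier in electronic energy above the reactant at its lowest located minimum at ωB97X-D/def2-TZVP//B3LYP-D3(BJ)/def2-SVP in the gas phase that comes to 40.9 kcal/mol. The two sides come out with a reaction energy of -2.6 kcal/mol in electronic energy between the separate, relaxed molecules of the two sides at ωB97X-D/def2-TZVP//B3LYP-D3(BJ)/def2-SVP in the gas phase. Going from B3LYP-D3(BJ)/def2-SVP to ωB97X-D/def2-TZVP//B3LYP-D3(BJ)/def2-SVP, in electronic energy in the gas phase, raises the barrier, counted from the reactant at its lowest located minimum, by 5.3 kcal/mol.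

One functional remains, and we keep this basis set for it. On the same geometries we write a barrier in electronic energy above the reactant at its lowest located minimum at ωB97M-V/def2-TZVP//B3LYP-D3(BJ)/def2-SVP in the gas phase that comes to 40.2 kcal/mol. Under it we note a reaction energy of -2.1 kcal/mol in electronic energy between the separate, relaxed molecules of the two sides at ωB97M-V/def2-TZVP//B3LYP-D3(BJ)/def2-SVP in the gas phase. Going from B3LYP-D3(BJ)/def2-SVP to ωB97M-V/def2-TZVP//B3LYP-D3(BJ)/def2-SVP, in electronic energy in the gas phase, raises the barrier, counted from the reactant at its lowest located minimum, by 4.6 kcal/mol.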